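Study notes, one step, worked from the drawing. Reactant end of the path first, with the reaction as drawn: `[CH2:7]=[O+:5][O-:8].C(CC[OH:6])CC1CCC1>>C(CC[O:6][CH2:7][O:5][OH:8])CC1CCC1`. On the left, C7 carries a double bond to O5, O5 carries the formal positive charge, and O8, the terminal oxygen, carries the formal negative charge. Carbon C7 is a methylene end, with two hydrogens and no other carbon on it. The partner is an alcohol: O6 holds H6 and is joined to a chain of four carbons. That chain ends in a four-membered carbon ring.

The step drawn here, read from left to right, is an addition of the O-H bond of a single water or alcohol molecule across a carbonyl oxide, computed in the gas phase.

Now the bookkeeping from the drawing. C7-O6 forms and O8-H6 forms, so two bonds form. O6-H6 breaks. C7-O5 drops to a single bond. Atom H6 passes from O6 to O8. On the right the atoms run in a row from the alcohol's chain: O6, C7, O5, O8, H6, and both formal charges are gone.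

Conventions for the rest of these notes: energies are given in electronic energy at B3LYP-D3(BJ)/def2-SVP in the gas phase and a barrier is counted from the complex of the two partners, unless something else is named. Also, by bond order is meant the Wiberg bond order in the IAO basis, by charge the IAO charge.

Where does the transition state lie? The transition state comes at 27% of the stretch of the path in which the bonds change. Look at C7-O6, O8-H6 and O6-H6: once 25% of the stretch of the path in which the bonds change lies behind, the electronic energy at B3LYP-D3(BJ)/def2-SVP in the gas phase has come to 3.1 kcal/mol above the complex of the two partners; C7-O6 measures 2.07 Å (bond order 0.30), O8-H6 measures 1.59 Å (0.20), O6-H6 measures 1.03 Å (0.67).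

How high is the transition state above the complex? The climb comes out as a 3.1 kcal/mol barrier in electronic energy above the complex of the two partners at B3LYP-D3(BJ)/def2-SVP in the gas phase. Right beside it belongs a 2.3 kcal/mol barrier in electronic energy above the complex of the two partners at ωB97M-V/def2-TZVP//B3LYP-D3(BJ)/def2-SVP in the gas phase.

How far have the three forming and breaking bonds come at the transition state? The three forming and breaking bonds have made 19% of their change in bond order at the transition state, on average: by that measure (under 40% early, over 60% late) it is early; where it lies on the way, in per cent of the stretch, is another measure. And how do O8-H6 and O6-H6 stand against each other there? O8-H6 and O6-H6 are about equally far along at the transition state.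

Do those two bonds change one after the other along the path? Along the path O8-H6 and O6-H6 change together. Where along the stretch does each bond reach its midpoint? C7-O6 is half changed at 43% of the stretch of the path in which the bonds change, O8-H6 is half changed at 45% of that stretch, and O6-H6 is half changed at 46% of that stretch.

Now C7-O6, O8-H6 and O6-H6 once more: once 77% of the stretch of the path in which the bonds change lies behind, the electronic energy at B3LYP-D3(BJ)/def2-SVP in the gas phase has come to 28.0 kcal/mol below the complex of the two partners; C7-O6 measures 1.56 Å (bond order 0.87), O8-H6 measures 0.99 Å (0.75), O6-H6 measures 1.66 Å (0.12).

The path goes on beyond the point at 77% of that stretch: the energy there is still 13.1 kcal/mol above the minimum at the product end of the path. The step has a reaction energy that comes to -41.1 kcal/mol in electronic energy between the minima at the two ends of the path at B3LYP-D3(BJ)/def2-SVP in the gas phase.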